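`CC(=O)O[C@H:3]1[CH:7]=[C:8](C)[O:2]1`

Start with what sits where in the reactant. The ring has four atoms: O2, C3, C7 and C8. C3 carries the acetoxy group and one hydrogen, and it is the one stereocentre in the molecule. C7 carries one hydrogen and is doubly bonded to C8. C8 carries a methyl group and is also bonded to the ring oxygen O2, and O2 closes the ring back to C3. So the ring oxygen sits between two carbons with different neighbours: C3 has the acetoxy oxygen on it as well, and C8 has the methyl group and the ring double bond.

Here is the step as drawn: `CC(=O)O[C@H:3]1[CH:7]=[C:8](C)[O:2]1>>CC(=O)O/[CH:3]=[CH:7]/[C:8](C)=[O:2]`.

The step drawn here, read from left to right, is a four-electron ring opening of a 2H-oxete.

Now compare the two sides atom by atom. O2-C3 breaks, and with it the ring is gone. O2-C8 rises to a double bond, so C8 becomes the carbonyl carbon of a methyl ketone. C7-C3 rises to a double bond, and C8-C7 drops to a single bond. That makes four bonds to keep track of: one breaks, three change order, and none forms between atoms that were apart. The bond from C3 to the acetoxy oxygen stays, so in the open chain the acetoxy group sits on one carbon of the new double bond. The ketone carbon hangs on the other carbon of that double bond, C7. The methyl group stays on C8.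

What is open? How high is the top of the path from ring to open chain? Where on the stretch of bond change does the transition state lie? How long is O2-C3 at that point, and how much bond order is left in it? Does an intermediate divide the path? And where does the open chain lie in energy relative to the ring?

Conventions for these notes: the level is B3LYP-D3(BJ)/def2-SVP in the gas phase and the energies are given in electronic energy, unless something else is named; a barrier is counted from the minimum at the reactant end of the path. Also, by bond order is meant the Wiberg bond order in the IAO basis.

The bond to watch along the way is the ring bond O2-C3. In the calculation, at 6% of the stretch of the path in which the bonds change the electronic energy at B3LYP-D3(BJ)/def2-SVP in the gas phase is 6.6 kcal/mol above the minimum at the reactant end of the path, with O2-C3 at 1.58 Å (bond order 0.82).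

Next, look for the top of the profile and the same bond there. The transition state lies at 54% of the stretch of the path in which the bonds change. Judged by how far the bond changes have come, the transition state is central. At the saddle point itself, at 54% of the stretch of the path in which the bonds change the electronic energy at B3LYP-D3(BJ)/def2-SVP in the gas phase is 17.2 kcal/mol above the minimum at the reactant end of the path, with O2-C3 at 1.96 Å (bond order 0.48). O2-C3 reaches half of its change at 54% of the stretch of the path in which the bonds change.

Now the height of that top, at both levels. The calculation puts the climb at a 17.2 kcal/mol barrier in electronic energy above the minimum at the reactant end of the path at B3LYP-D3(BJ)/def2-SVP in the gas phase. Right beside it stands a 20.3 kcal/mol barrier in electronic energy above the minimum at the reactant end of the path at ωB97M-V/def2-TZVP//B3LYP-D3(BJ)/def2-SVP in the gas phase.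

Does anything interrupt the way over that top? The path has a single stage.

On the far side of the saddle point, the thing to look at is what remains between O2 and C3: at 98% of the stretch of the path in which the bonds change the electronic energy at B3LYP-D3(BJ)/def2-SVP in the gas phase is 4.8 kcal/mol above the minimum at the reactant end of the path, with O2-C3 at 2.28 Å (bond order 0.11). At 98% of that stretch the path is not yet at its end: the energy there lies 32.5 kcal/mol above the minimum at the product end of the path. The step has a reaction energy of -27.7 kcal/mol in electronic energy between the minima at the two ends of the path at B3LYP-D3(BJ)/def2-SVP in the gas phase.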